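What could the forecaster see, and what was out of its sight? It saw the drawn structures, the list of bonds that change, and the question put to it. It saw no energy, no distance and no frequency.

The reactant is `[H]/[O+:2]=[C-:5]/[CH:8](C)[CH:9](N)N=C` and the product is `C=N[CH:9](N)/[C:5]([OH:2])=[CH:8]\C`. In the reactant C5 is drawn with a formal negative charge and O2 with a formal positive charge. C5 is joined to O2 and to C8 and bears no hydrogen. C8 carries a methyl group and C9. C9 carries an amino group and the nitrogen of an imine. C9-C8 breaks and C9-C5 forms, so C9 moves from one carbon atom to its neighbour. In the product O2 is a hydroxyl oxygen on C5, and C5 and C8 are drawn with a double bond between them.

What did the forecaster make of this? The forecaster pictured a bridged arrangement of three centres, in which C9 would be partly bound to both C8 and C5. It reasoned that the height of the barrier should depend on two things pulling against each other. Donation from the hydroxyl oxygen to C5 was expected to make the climb harder. The amino nitrogen on the migrating carbon was expected to make it easier again. The forecaster thought that the step should release much energy, since a further pi bond would be won. From that the forecaster inferred that the saddle point should lie on the early side. The old bond would then be stretched only in part, and the new bond would still be long.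

What has to be known to test the picture? The geometry of the saddle point comes up at once. The calculation gives 1.92 Å for C9-C5 and 2.03 Å for C9-C8 at the transition state, and the three reacting atoms form a ring there. The same bonds at rest serve as the reference: the calculation gives a C9-C8 distance of 1.55 Å at the reactant end of the path and a C9-C5 distance of 1.54 Å at the product end of the path. Is the stationary point a true saddle? It shows a single imaginary frequency of 578i cm-1, and the path runs in one stage.

How far have the bonds changed at that point? A convention is needed here: the charges are IAO charges and the bond orders are of Wiberg's kind, in the IAO basis, at B3LYP-D3(BJ)/def2-SVP. With it, C9-C5 has made 46% of its change in bond order at the transition state, and C9-C8 has made 57% of its change in bond order. As a mean, on average the two forming and breaking bonds stand at 52% of their change in bond order. The calculation also gives a synchronicity of 0.89 at the transition state.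

How high is the climb, and what is won at its end? For that, energies are given in electronic energy at ωB97M-V/def2-TZVP//B3LYP-D3(BJ)/def2-SVP in the gas phase, unless something else is named, and a barrier is counted from the minimum at the reactant end of the path. The calculation gives a barrier of 35.1 kcal/mol in electronic energy above the minimum at the reactant end of the path at ωB97M-V/def2-TZVP//B3LYP-D3(BJ)/def2-SVP in the gas phase. For the whole step it gives a reaction energy of -39.2 kcal/mol in electronic energy between the minima at the two ends of the path at ωB97M-V/def2-TZVP//B3LYP-D3(BJ)/def2-SVP in the gas phase.

Now each item can be settled in turn. On the forming bond: the blind forecast of 2.02 Å for C9-C5 at the transition state came out 0.10 Å too long, which counts as a hit. On the breaking bond: the forecast of 1.88 Å for C9-C8 came out 0.15 Å too short, which counts as a hit. On the place of the saddle point along the path: the blind forecast that the transition state would be early does not hold: the saddle point is central. On the barrier: the blind forecast of 16.0 kcal/mol for the barrier in electronic energy above the minimum at the reactant end of the path at ωB97M-V/def2-TZVP//B3LYP-D3(BJ)/def2-SVP in the gas phase came out 19.1 kcal/mol too low.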